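Start with the groups that sit beside the moving bond: that is where your eye goes first in each of the drawings below, and you take them one at a time. Each of the three has a benzene ring at one end of its moving bond and a fused ring system at the other. A neural network potential named OrbMol v2 produced both geometries and energies. Here is molecule A, `CCC(CC)c1cc(C)n2c1c[c:7](C)[c:2](-[c:5]1[cH:3]c(OC)c(OC)c[c:6]1[CH2:4]C)[n:1]2`. Its bond C5-C2 joins a benzene ring with methoxy groups to a pair of fused rings sharing a bridgehead nitrogen, and a branched alkyl group sits on the far ring of that pair. Around C5-C2 of molecule A, C3 bears a hydrogen, C6 bears a methylene carbon, N1 is bare and C7 bears a methyl group. Now take molecule B, `CC(C)c1cccc(C(C)C)c1NC(=O)[NH:11][c:13]1nc2cccc[c:10]2[n:9]1-[c:8]1[c:14](C)ccc[cH:15]1`. Here a benzene ring is tied through N9-C8 to a benzimidazole, and N11 on that benzimidazole leads on to a urea that ends in a benzene ring with isopropyl groups. Of the four atoms beside the axis of molecule B, C13 bears a nitrogen substituent, C10 belongs to a fused ring, C14 bears a methyl group and C15 bears a hydrogen. Last comes molecule C, `COCC[C@H](Oc1nc[n:16][c:23]2c1c[n:20][n:21]2-[c:18]1[c:17](C)ccc[cH:22]1)C(=O)Nc1ccc(C)cn1`. Its benzene ring hangs on N21-C18 from a pyrazole fused to a pyrimidine, and the pyrimidine carries, through an ether oxygen, a chain with a methoxy end and an amide leading to a methylpyridine. Of the four atoms beside the axis of molecule C, C23 belongs to a fused ring, N20 is bare, C17 bears a methyl group and C22 bears a hydrogen. Set the three side by side and read the outer parts as well: the branched alkyl group, the urea, the ether chain. These molecules differ in more than the groups beside the axis. What, then, does each one do? In each the step is a rotation around the bond between two aromatic rings, through the flat form. Follow the atoms round, one drawing at a time. At the transition state C6 of molecule A faces N1 and C3 faces C7. The angle between the two ring planes of molecule A reads 0° at the saddle, against about 75° before the turn and about 70° after the turn. On the edge where C6 of molecule A faces N1, the closest contact at the transition state is H4···N1 at 2.27 Å. Turn now to the benzimidazole. Going through the plane brings C13 of molecule B past C15 and C10 past C14. The twist of one ring against the other of molecule B reads 12° at the saddle, against about 70° before the turn and about 80° after the turn. At the transition state, where C13 of molecule B meets C15, N11···H15 is down to 2.03 Å. The pyrazole comes last. At the saddle point C23 of molecule C faces C22 and N20 faces C17. The twist of one ring against the other of molecule C reads 0° at the saddle point, against about 55° before the turn and about 55° after the turn. At the saddle point, where C23 of molecule C meets C22, N16···H22 is down to 2.14 Å. One way over the top was computed per molecule, and others may exist. Before you read the energies, note where they come from. The potential was trained to match ωB97M-V in def2-TZVPD. Now, how do the barriers rank? The zero is the starting minimum, with gas-phase electronic energy. You find a saddle point 4.6 kcal/mol above the start for molecule C. A single starting conformer stands behind each barrier. After that you meet a climb of 11.4 kcal/mol to the saddle point for molecule A, and last you reach a saddle point 31.0 kcal/mol above the start for molecule B. What of the end points, start against finish? The end minus the start of molecule A is 0.1 kcal/mol, too little to call one the lower. The end minus the start of molecule B is 0.4 kcal/mol, too little to call one the lower. End minus start of molecule C comes to 0.0 kcal/mol, and the two count as level. Now line up the climbs. Ranked by rising barrier: molecule C, molecule A, molecule B.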